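The fluoro member pairs the alkene `C[C:9](C)=[CH:8]F` with the peracid `C[C:4](=[O:3])[O:5][OH:6]`. C9 carries two methyl groups, while C8 carries one hydrogen and the fluorine. The bromo member, `C[C:9](C)=[CH:8]Br`, differs in one place only: bromine stands on C8 where the fluoro member has fluorine. The reaction as drawn for the fluoro member is `C[C:9](C)=[CH:8]F.C[C:4](=[O:3])[O:5][OH:6]>>C[C:9]1(C)[C@H:8](F)[O:6]1.C[C:4]([OH:3])=[O:5]`, and it ends in an epoxide and a carboxylic acid. Three bonds form: C9-O6, C8-O6 and H6-O3. Two break: O6-H6 and O6-O5. The varied group stands directly on C8, an atom that gains a bond to O6.

From these structures the forecaster reasoned that the peracid oxygen would act as the electrophile and the alkene as the nucleophile. It reasoned that the comparison would turn entirely on the halogen, since the methyl groups on C9 would serve both members alike. It took fluorine to withdraw strongly and, probably mistakenly, to donate only weakly from its tightly held lone pairs; on an alkene, fluorine is usually a better π donor than bromine. In the forecaster's view, bromine should withdraw less, and its polarizable lone pairs should cushion the charge developing at C8. The forecaster concluded that the bromo member would have the lower barrier, and that the gap would be clear.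

The level is ωB97M-V/def2-TZVP//B3LYP-D3(BJ)/def2-SVP in the gas phase, the energies are given in electronic energy and a barrier is counted from the separated molecules, unless something else is named. On the order of the two barriers, the blind forecast that the bromo member would have the lower barrier does not hold: the barrier in electronic energy above the separated molecules at ωB97M-V/def2-TZVP//B3LYP-D3(BJ)/def2-SVP in the gas phase for the fluoro member, 22.4 kcal/mol, is lower than that for the bromo member, 24.9 kcal/mol. The blind forecast of 1.5 kcal/mol for the gap by which the bromo member would lie below the other, both barriers taken in electronic energy above the separated molecules at ωB97M-V/def2-TZVP//B3LYP-D3(BJ)/def2-SVP in the gas phase, came out 4.0 kcal/mol too large. The barrier in electronic energy above the separated molecules at ωB97M-V/def2-TZVP//B3LYP-D3(BJ)/def2-SVP in the gas phase of the fluoro member lies 2.5 kcal/mol below that of the bromo member.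

What do the two transition states look like? Bond orders are Wiberg bond orders in the IAO basis, at B3LYP-D3(BJ)/def2-SVP. The transition state is early in both members. The bond to ask about next is C8-O6, at the carbon that bears the halogen. At the transition state of the fluoro member, C8-O6 and C9-O6 are about equally far along. Beside the breaking O6-H6 bond, at the transition state of the bromo member, C8-O6 is further along than O6-H6, and C8-O6 is further along than O6-H6 at the transition state of the fluoro member.

C9 bears the two methyl groups, and C9-O6 comes up now. For this bond, the share of its change in bond order that C9-O6 has made at the transition state of the bromo member, 39%, is larger than that at the transition state of the fluoro member, 30%. For O6-O5, the bond that breaks in the peracid, at the transition state of the bromo member, O6-O5 is further along than C8-O6. Set against the bond that H6 makes to O3, O6-O5 is further along than H6-O3 at the transition state of the fluoro member, and O6-O5 is further along than H6-O3 at the transition state of the bromo member. Beyond C9-O6, the two members are about the same in the mean share of their change in bond order that the several forming and breaking bonds have made, the share of its change in bond order that C8-O6 has made, the share of its change in bond order that H6-O3 has made, the share of its change in bond order that O6-H6 has made, the share of its change in bond order that O6-O5 has made and the synchronicity, all at the transition state.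

The step ends in the epoxide and the acid, and here the reaction energy in electronic energy between the separate, relaxed molecules of the two sides at ωB97M-V/def2-TZVP//B3LYP-D3(BJ)/def2-SVP in the gas phase for the fluoro member, -57.3 kcal/mol, is lower than that for the bromo member, -52.2 kcal/mol. Finally, the barrier in electronic energy above the separated molecules at B3LYP-D3(BJ)/def2-SVP in the gas phase for the bromo member, 12.8 kcal/mol, is higher than that for the fluoro member, 10.4 kcal/mol.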